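The bonds to make and break in `[CH3:5][OH:9].COC(OC)/[CH:1]=[N:3]/C>>[CH2:5]=[O:9].COC(OC)[CH2:1][NH:3]C` come in two pairs: H5-C1 forms and H5-C5 breaks, with H5 passing from C5 to C1; H9-N3 forms and O9-H9 breaks, with H9 passing from O9 to N3. The alcohol is methanol: C5 bears H5 and two other hydrogens, and O9 bears H9. The imine has a double bond between C1 and N3. C1 bears one hydrogen and the carbon of a dimethyl acetal, a carbon with two methoxy groups and one hydrogen of its own. N3 bears a methyl group, and in the drawing that methyl group and the acetal carbon stand on opposite sides of the double bond. In the products, C5-O9 rises to a double bond, leaving C5 with two hydrogens and O9 with none: the methanol is now formaldehyde. C1-N3 drops to a single bond; C1 now bears two hydrogens, N3 bears the former H9 beside its methyl group, and the imine is now a secondary amine.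

A card (a summary in numbers, counted over reactions of one class) of this reaction's class rests on 54 reactions that we have computed ourselves; each is, as drawn, an uncatalysed transfer of two hydrogens from an alcohol to an imine; without exception they pair an alkanol, a primary alcohol, or a secondary alcohol with a methyl group on the carbinol carbon, with an imine of formaldehyde, an N-methyl aldimine of another aldehyde or an imine of acetone; they have 7 to 11 non-hydrogen atoms in all. The setting: electronic energy, ωB97M-V/def2-TZVP//B3LYP-D3(BJ)/def2-SVP, the gas phase; a barrier is measured from the separated molecules. On the card the middle eight tenths of the barriers run from 28.1 kcal/mol to 31.3 kcal/mol, around a median of 29.4 kcal/mol. For a member left out, the estimate by the others' median lies 1.0 kcal/mol from its calculated barrier on the mean; it comes within two kcal/mol for 85% of the members. Without this reaction in the count the card's median, its estimate, is 29.4 kcal/mol. Calculated, this reaction's barrier is 30.5 kcal/mol. Among the card's barriers this one lies inside the span that holds eight of ten. Estimate and calculation lie 1.1 kcal/mol apart, the estimate too low; on the mean the card errs by 1.0 kcal/mol, so this miss is about as large. At the saddle point, the card has H5-C1 between 1.51 Å and 1.54 Å in eight of ten reactions and estimates 1.53 Å; calculated: 1.52 Å; the card has H9-N3 between 1.10 Å and 1.16 Å in eight of ten reactions and estimates 1.14 Å; calculated: 1.16 Å; the card has H5-C5 between 1.26 Å and 1.29 Å in eight of ten reactions and estimates 1.28 Å; calculated: 1.28 Å; the card has O9-H9 between 1.32 Å and 1.47 Å in eight of ten reactions and estimates 1.38 Å; calculated: 1.34 Å.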